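Start with the drawing: `C/[CH:5]=[CH:8]/[CH2:7][B:3](Cl)Cl>>C[C@@H:5]([CH:8]=[CH2:7])[B:3](Cl)Cl`. On the left, boron B3 carries two chlorine atoms and sits on C7, a methylene carbon. C7 is joined to C8, and C8 is joined by the drawn double bond to C5. C5 carries a methyl group and one hydrogen, and C8 carries one hydrogen and no other group. The chain therefore runs from boron through three carbons to the methyl group.

On the right, the same boron with its two chlorine atoms sits on C5. C5 now holds four different groups: boron, the methyl group, a hydrogen and the vinyl group made of C8 and C7, and it is drawn with a set configuration. C7 has become the methylene end of that vinyl group.

Reading the two sides against each other, B3-C7 breaks and B3-C5 forms. The double bond changes place in the same step: C8-C5 drops to a single bond, and C7-C8 rises to a double bond. The step drawn here, read from left to right, is a 1,3-borotropic shift of an allylboron compound.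

No atom is gained or lost between the two sides, so the two structures are isomers.

A word on the numbers that come next. The level is B3LYP-D3(BJ)/def2-SVP in the gas phase and the energies are given in electronic energy, unless something else is named; a barrier is counted from the minimum at the reactant end of the path. The bond orders are of Wiberg's kind, in the IAO basis.

Now to the atoms. Take B3 and C5, the pair that the new bond joins, and B3-C7, the bond that boron holds on the left of the drawing. 2% into the stretch of the path in which the bonds change, the electronic energy at B3LYP-D3(BJ)/def2-SVP in the gas phase stands at 9.1 kcal/mol above the minimum at the reactant end of the path; B3-C5 is 2.61 Å long (bond order 0.11), B3-C7 is 1.57 Å long (0.96). The path has a single stage. Where does the transition state lie? The transition state comes at 60% of the stretch of the path in which the bonds change.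

Look again at B3 and at its two carbon partners in this step, C5 and C7. 60% into the stretch of the path in which the bonds change, the electronic energy at B3LYP-D3(BJ)/def2-SVP in the gas phase stands at 24.4 kcal/mol above the minimum at the reactant end of the path; B3-C5 is 1.75 Å long (bond order 0.64), B3-C7 is 1.86 Å long (0.56). The point at 60% of that stretch is not the path's end: its energy stands 21.2 kcal/mol above the minimum at the product end of the path. For the step as a whole, the calculation gives a reaction energy in electronic energy between the minima at the two ends of the path at B3LYP-D3(BJ)/def2-SVP in the gas phase that comes to 3.2 kcal/mol.

How high is the barrier? The calculation finds a barrier in electronic energy above the minimum at the reactant end of the path at B3LYP-D3(BJ)/def2-SVP in the gas phase that comes to 24.4 kcal/mol. Beside it stands a barrier in electronic energy above the minimum at the reactant end of the path at ωB97M-V/def2-TZVP//B3LYP-D3(BJ)/def2-SVP in the gas phase that comes to 21.4 kcal/mol.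

And how far have the bond changes come at that saddle point? Judged by how far the bond changes have come at the transition state, 55% on average (under 40% early, over 60% late), the transition state is central; the per cent of the stretch says where it lies on the way, which is another measure.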